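Bonds to make in `N#C[C:1]([CH:8]=[CH2:2])=[CH2:9].C1CC1[CH:6]=[S:7]>>N#C[C:1]1=[CH:8][CH2:2][C@@H:6](C2CC2)[S:7][CH2:9]1`: C2-C6 and C9-S7, and none has to break outright. The step drawn here, read from left to right, is a hetero-Diels-Alder reaction of a diene with a thiocarbonyl compound. The diene is the chain C2, C8, C1, C9: C2 and C9 are methylene ends, C8 carries one hydrogen, and C1 carries the cyano group. Its partner is a thioaldehyde, with C6 double-bonded to S7 and carrying one hydrogen and a cyclopropyl group. Inside the diene, C8-C1 rises to a double bond. C2-C8 drops to a single bond. C1-C9 drops to a single bond too. On the partner, C6-S7 drops to a single bond. The transition state is endo, its reacting atoms in a ring of six. New in the product is a six-membered ring of five carbons and one sulfur. C6 now bears hydrogen, cyclopropyl, C2 and S7, and is drawn as a defined stereocentre; C2 and C9 are ring methylenes, and S7 sits between C6 and C9. The geometries come from B3LYP-D3(BJ)/def2-SVP; the barriers, electronic energies in the gas phase, count from the separated molecules. Between M06-2X/def2-TZVP and ωB97M-V/def2-TZVP this step's barrier moves by +0.9 kcal/mol: from 9.6 kcal/mol to 10.5 kcal/mol. Of its class 148 steps are computed alike: for them that move has a median of +0.6 kcal/mol, and eight of ten lie between -0.5 kcal/mol and +1.2 kcal/mol: this step lies inside that span. The steps scatter around the class's median move, +0.6 kcal/mol, by more than its size, so mind the allowance first; the barrier at ωB97M-V/def2-TZVP of a next step computed alike is estimated by its barrier at M06-2X/def2-TZVP with the class's median added, give or take 1.1 kcal/mol: among the steps counted the allowance covered eight of ten or more. This step's own barriers, 9.6 kcal/mol at M06-2X/def2-TZVP and 10.5 kcal/mol at ωB97M-V/def2-TZVP, differ by 0.9 kcal/mol; the sum with the median is 10.2 kcal/mol, 0.3 kcal/mol the distance left: within the allowance. None of the 148 steps counted is this step.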